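`COC(=O)[N:9]=[N+:1]=[N-:6].COC(OC)/[CH:3]=[CH:8]\C`

Study notes, azide plus alkene.

Start with the drawing. In the azide, N9 carries the ester group, so a carbonyl carbon sits right next to a reacting nitrogen. N1 is the central nitrogen with the formal plus charge, and N6 is the terminal one with the formal minus charge and nothing else attached. In the alkene, C3 carries the dimethoxymethyl group, with its two methoxy oxygens on the carbon next door, and C8 carries a plain methyl group. Each of the two alkene carbons also keeps one hydrogen.

The whole step as drawn: `COC(=O)[N:9]=[N+:1]=[N-:6].COC(OC)/[CH:3]=[CH:8]\C>>COC(=O)[N:9]1[N:1]=[N:6][C@@H:3](C(OC)OC)[C@H:8]1C`. As drawn, from left to right, this step is a 1,3-dipolar cycloaddition of an azide to an alkene.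

Reading the two sides against each other, two bonds form, N9-C8 and N6-C3. N9 thus ends up joined to the carbon with the methyl group, and N6 to the carbon with the dimethoxymethyl group. C8-C3 drops to a single bond, and so does N9-N1. No bond breaks outright as drawn; on those two bonds only the order changes. The product is a ring of five atoms, three nitrogens in a row and two carbons, with the ester group still on N9 and both formal charges gone. C3 and C8 are stereocentres in the product as drawn.

Two conventions for my later self: unless something else is named, an energy here is an electronic energy at B3LYP-D3(BJ)/def2-SVP in the gas phase and a barrier is counted from the complex of the two partners. Also, by bond order is meant the Wiberg bond order in the IAO basis.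

The path has a single stage.

The atom pairs to watch are N9 with C8 and N6 with C3. Once 24% of the stretch of the path in which the bonds change lies behind, the electronic energy at B3LYP-D3(BJ)/def2-SVP in the gas phase has come to 17.8 kcal/mol above the complex of the two partners; N9-C8 measures 2.34 Å (bond order 0.14), N6-C3 measures 2.41 Å (0.16).

Where does the transition state lie? The transition state comes at 42% of the stretch of the path in which the bonds change.

How high does it stand? The calculation gives a barrier that comes to 20.0 kcal/mol in electronic energy above the complex of the two partners at B3LYP-D3(BJ)/def2-SVP in the gas phase. Beside it stands a barrier that comes to 24.6 kcal/mol in electronic energy above the complex of the two partners at ωB97M-V/def2-TZVP//B3LYP-D3(BJ)/def2-SVP in the gas phase.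

Is that transition state early or late? Early or late is judged here by the bond orders: on average the two forming bonds have come 32% of their way at the transition state (early under 40%, late over 60%), which makes it early; the place on the way, in per cent of the stretch, is a second measure.

Back to N9 with C8 and N6 with C3. Once 73% of the stretch of the path in which the bonds change lies behind, the electronic energy at B3LYP-D3(BJ)/def2-SVP in the gas phase has come to 9.1 kcal/mol above the complex of the two partners; N9-C8 measures 1.89 Å (bond order 0.65), N6-C3 measures 1.80 Å (0.75). The point at 73% of that stretch is not the path's end: its energy stands 32.7 kcal/mol above the minimum at the product end of the path. The calculation finds a reaction energy that comes to -23.6 kcal/mol in electronic energy between the minima at the two ends of the path at B3LYP-D3(BJ)/def2-SVP in the gas phase.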